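Here is the problem as it is set. You are given the reaction `CC[C:1](=[CH2:2])[NH2:4].[NH:7]=[CH2:8]>>[H]/[N:4]=[C:1](\CC)[CH2:2][CH2:8][NH2:7]`. How high is the barrier, and how long are C2-C8, N7-H4 and N4-H4 at the transition state? The RGD1 data set reports no path followed from this saddle point at a DFT level; it assigned the saddle point to this reaction with a trained classifier. The saddle point and the energies are the set's: electronic energies at B3LYP-D3/TZVP in the gas phase, each side as the set optimised it, each molecule on its own. Ours, at B3LYP-D3(BJ)/def2-SVP on the set's geometries, are the bond orders (Wiberg, IAO basis) and the IAO charges.

Read the structures with me. In the reactants H4 sits on N4, and C2 is the methylene end of a double bond to C1. The partner is `[CH2:8]=[NH:7]`, with a double bond between C8 and N7. In the product C2-C8 is a new bond, N7-H4 is a new bond, and N4-H4 is lost. C2-C1 drops to a single bond, C1-N4 rises to a double bond, and C8-N7 drops to a single bond. What shape does that give the transition state? The reacting atoms form a ring of six: C1, C2, C8, N7, H4 and N4.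

What would you expect from the drawing alone? The forecaster reasoned that the amino group makes C2 a strong nucleophile. It thought that N7 would attract H4 and so activate C8. The forecaster expected a compact arrangement to be stabilised, so it expected a low barrier for a reaction of this kind. For the hydrogen, the forecaster pictured H4 still mostly on N4 at the transition state. It expected N4-H4 to be only slightly stretched, and it expected N7-H4 to be a long contact.

Now the energies. For the climb the calculation gives a barrier above the separate reactants that comes to 16.6 kcal/mol. On that height: the blind forecast of 10.0 kcal/mol for the barrier was 6.6 kcal/mol too low. The product side comes with a reaction energy that comes to -22.2 kcal/mol. The way back has a 38.9 kcal/mol reverse barrier above the product.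

Where is H4 at the saddle point? The optimised structure has lengths of 2.12 Å for C2-C8 and 1.32 Å for N7-H4 and 1.25 Å for N4-H4 at the transition state. The forecast of 1.75 Å for N7-H4 was 0.43 Å too long. For the bond that breaks, the forecast of 1.06 Å for N4-H4 was 0.19 Å too short. How far has each bond come? As shares of change, C2-C8 stands at 48% of its change in bond order, and N7-H4 stands at 45% of its change in bond order. For the third bond, N4-H4 stands at 47% of its change in bond order.

The answer: a barrier of 16.6 kcal/mol above the separate reactants at B3LYP-D3/TZVP; C2-C8 at 2.12 Å and N7-H4 at 1.32 Å and N4-H4 at 1.25 Å at the transition state.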